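As drawn, `CS[c:3]1[cH:8][cH:7][cH:2]o1` is a five-membered ring of four carbons and one oxygen. C3 and C2 both adjoin the ring oxygen; C3 carries the methylthio group and C2 carries hydrogen. In `[CH2:5]=[CH:4]C(N)=O` the amide group is attached to C4, and C5 is the methylene end. In the step C3-C4 forms and C2-C5 forms. C3-C8, C7-C2 and C4-C5 each drop to a single bond, while C8-C7 rises to a double bond. The reacting atoms make a ring of six at the saddle point, whose shape is endo, with the amide carbonyl group s-cis to the C4-C5 double bond. The product `CS[C@@:3]12[CH:8]=[CH:7][C@@H:2]([CH2:5][C@H:4]1C(N)=O)O2` has an oxygen bridge, and its C3 bears four substituents other than hydrogen.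

The forecaster reasoned that the sulfur lone pairs would feed the diene and ease its attack on the alkene. It thought the amide a weaker acceptor than an ester or aldehyde, so that the electronic help should stay moderate. The forecaster argued that the ring must give up its cyclic delocalisation, which should slow the addition. The same loss, with the cost of the bicyclic frame, was expected to consume part of the energy released by the new bonds.

On conventions, what follows is electronic energy at ωB97M-V/def2-TZVP on geometries from B3LYP-D3(BJ)/def2-SVP in the gas phase wherever nothing else is named, with each barrier counted from the separated molecules. The saddle point stands at a barrier in electronic energy above the separated molecules at ωB97M-V/def2-TZVP//B3LYP-D3(BJ)/def2-SVP in the gas phase that comes to 16.5 kcal/mol. The blind forecast of 19.0 kcal/mol for the barrier in electronic energy above the separated molecules at ωB97M-V/def2-TZVP//B3LYP-D3(BJ)/def2-SVP in the gas phase was 2.5 kcal/mol too high. For the balance between the two sides, the blind forecast of -13.0 kcal/mol for the reaction energy in electronic energy between the separate, relaxed molecules of the two sides at ωB97M-V/def2-TZVP//B3LYP-D3(BJ)/def2-SVP in the gas phase was 5.2 kcal/mol too high.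

The same saddle point carries other values as the kind of energy changes. With vibrations in their ground state, going from electronic energy to electronic energy with zero-point energy at B3LYP-D3(BJ)/def2-SVP in the gas phase raises the barrier, counted from the separated molecules, by 1.8 kcal/mol. Next, going from electronic energy to enthalpy at B3LYP-D3(BJ)/def2-SVP in the gas phase moves the barrier, counted from the separated molecules, by 0.9 kcal/mol, which counts as about the same. The free energy of activation is the difference in Gibbs energy between the saddle point and its reference state, thermal and entropic terms included, at a stated temperature and standard state. In the harmonic treatment, going from electronic energy to free energy (harmonic, 1 atm) at B3LYP-D3(BJ)/def2-SVP in the gas phase raises the barrier, counted from the separated molecules, by 15.7 kcal/mol. The calculation then yields a barrier in free energy (harmonic, 1 atm) above the separated molecules at ωB97M-V/def2-TZVP//B3LYP-D3(BJ)/def2-SVP in the gas phase that comes to 32.2 kcal/mol. Changing both the treatment of the low modes and the standard state leads to a barrier in free energy (low modes after Grimme, 1 M) above the separated molecules at ωB97M-V/def2-TZVP//B3LYP-D3(BJ)/def2-SVP in the gas phase that comes to 30.5 kcal/mol.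

The level of theory remains to be varied: on the geometries optimised at B3LYP-D3(BJ)/def2-SVP, the saddle point's and those of the minima on both sides, the barrier in electronic energy above the separated molecules in the gas phase comes to 10.8 kcal/mol at B3LYP-D3(BJ)/def2-SVP, 7.8 kcal/mol at PBE0-D3(BJ)/def2-SVP, 15.7 kcal/mol at ωB97X-D/6-311+G(d,p), 18.1 kcal/mol at ωB97X-D/def2-TZVP and 16.5 kcal/mol at ωB97M-V/def2-TZVP.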